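Question: for the cycloaddition `F/[CH:9]=[CH:3]/[CH:1]=[CH2:4].N#C/[CH:6]=[CH:5]/Cl>>N#C[C@H:6]1[C@@H:9](F)[CH:3]=[CH:1][CH2:4][C@@H:5]1Cl`, describe the step from its structures and state how high the barrier comes out at each of the levels applied to it.

Answer. The diene `[CH2:4]=[CH:1]/[CH:3]=[CH:9]/F` is a chain of four carbon atoms, C9, C3, C1 and C4. C9 carries a fluorine atom; C4 is an unsubstituted methylene end; C3 and C1 each bear one hydrogen. The second molecule, `N#C/[CH:6]=[CH:5]/Cl`, has one carbon-carbon double bond, C5-C6. C6 carries the cyano group and C5 the chlorine atom, and the two groups are drawn trans across that bond.

The product `N#C[C@H:6]1[C@@H:9](F)[CH:3]=[CH:1][CH2:4][C@@H:5]1Cl` is a cyclohexene. Reading it against the starting molecules shows which bonds change. C4-C5 forms, which joins the methylene end to the carbon with chlorine. C9-C6 forms, which joins the carbon with fluorine to the carbon with the cyano group. Inside the diene, C4-C1 drops to a single bond, C3-C9 drops to a single bond, and C1-C3 rises to a double bond. C5-C6 drops to a single bond as well. In the product the fluorine, the cyano group and the chlorine therefore stand on three neighbouring ring carbons, C9, C6 and C5. At the saddle point the reacting atoms form a ring of six atoms, and the approach is endo.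

All structures, the saddle point and the minima on both sides of it, were optimised at B3LYP-D3(BJ)/def2-SVP in the gas phase; each further level is a single point on these structures. What is open is this: how high is the barrier at the level of the geometries, what does each further level make of it, and how far does each number lie from the first?

A convention is needed ahead of any energy: unless something else is named, an energy here is an electronic energy at B3LYP-D3(BJ)/def2-SVP in the gas phase, and a barrier is counted from the separated molecules. For the climb from the two free molecules to the saddle point the calculation finds that on the geometries optimised at B3LYP-D3(BJ)/def2-SVP, the saddle point's and those of the minima on both sides, the barrier in electronic energy above the separated molecules in the gas phase comes to 13.9 kcal/mol at B3LYP-D3(BJ)/def2-SVP, 23.5 kcal/mol at B3LYP/6-31G(d), 17.7 kcal/mol at B3LYP-D3(BJ)/def2-TZVP and 20.2 kcal/mol at ωB97M-V/def2-TZVP.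

The other side of the step is the energy set free on closing the ring. At the level of the geometries there is a reaction energy in electronic energy between the separate, relaxed molecules of the two sides at B3LYP-D3(BJ)/def2-SVP in the gas phase that comes to -45.6 kcal/mol. The single points yield a reaction energy in electronic energy between the separate, relaxed molecules of the two sides at B3LYP/6-31G(d)//B3LYP-D3(BJ)/def2-SVP in the gas phase that comes to -36.9 kcal/mol, then a reaction energy in electronic energy between the separate, relaxed molecules of the two sides at B3LYP-D3(BJ)/def2-TZVP//B3LYP-D3(BJ)/def2-SVP in the gas phase that comes to -38.2 kcal/mol. The remaining level has a reaction energy in electronic energy between the separate, relaxed molecules of the two sides at ωB97M-V/def2-TZVP//B3LYP-D3(BJ)/def2-SVP in the gas phase that comes to -47.9 kcal/mol.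

Now the shifts of the barrier against the level of the geometries, in the same order of levels. Going from B3LYP-D3(BJ)/def2-SVP to B3LYP/6-31G(d)//B3LYP-D3(BJ)/def2-SVP, in electronic energy in the gas phase, raises the barrier, counted from the separated molecules, by 9.5 kcal/mol. Going from B3LYP-D3(BJ)/def2-SVP to B3LYP-D3(BJ)/def2-TZVP//B3LYP-D3(BJ)/def2-SVP, in electronic energy in the gas phase, raises the barrier, counted from the separated molecules, by 3.8 kcal/mol. Going from B3LYP-D3(BJ)/def2-SVP to ωB97M-V/def2-TZVP//B3LYP-D3(BJ)/def2-SVP, in electronic energy in the gas phase, raises the barrier, counted from the separated molecules, by 6.2 kcal/mol.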